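Which bonds have to be made and broken in `CCC[C:1](=[S:6])[O:4][c:7]1ccccc1>>CCC[C:1]([S:6][c:7]1ccccc1)=[O:4]`? C7-S6 forms and C7-O4 breaks.

The step drawn here, read from left to right, is a 1,3 shift of an aryl group from oxygen to sulfur in O-aryl thiono compounds.

What is the reactant? It is a thiono ester: C1 carries a propyl chain, a double bond to S6 and a single bond to O4. O4 links C1 to C7, and C7 is one carbon of an unsubstituted phenyl ring, with two ring carbons as its neighbours. S6 is bonded to C1 alone.

What happens between C1 and its neighbours O4 and S6? O4-C1 rises to a double bond, and C1-S6 drops to a single bond.

What is new in the product? It is a thioester: S6 now joins C1 to C7, and O4 is the carbonyl oxygen on C1.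

Do the drawings carry charges? Neither molecule carries a formal charge, and both hold the same atoms.

Harmonic frequencies, geometries and energies all come from B3LYP-D3(BJ)/def2-SVP; an ideal gas, 1 atm, 298.15 K; both barriers are heights above the reactant at its lowest located minimum; throughout this class one molecule passes through the saddle point. Three terms lead from the electronic barrier to the free energy of activation: zero-point energy, thermal enthalpy, and minus the temperature times the entropy, each as a change. In electronic energy the barrier is 41.6 kcal/mol, in free energy 40.8 kcal/mol: this step's correction comes to -0.8 kcal/mol. With 253 of the class's steps counted the median correction is -1.1 kcal/mol; four in five range from -1.8 kcal/mol to -0.4 kcal/mol; the step told here lies inside that range. With only the electronic barrier of a further step in hand: take off 1.1 kcal/mol, keep 0.7 kcal/mol as margin; at least four of five counted steps lay inside. The rule's answer for this step is 40.5 kcal/mol, the calculated barrier 40.8 kcal/mol; they part by 0.3 kcal/mol: inside the margin.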